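In `C/[N:1]=[N+:9](\C)[N-:3]C.c1csc([C:2]#[CH:4])c1>>C[N:1]1[N:9](C)[N:3](C)[C:2](c2cccs2)=[CH:4]1`, a methyl group sits on each of the three nitrogens N1, N9 and N3. N1 is drawn with a double bond to N9, N9 carries the formal positive charge, and N3 at the other end of the chain carries the formal negative charge. In the alkyne partner, C2 bears the thiophene ring, and C4 is the terminal carbon with its hydrogen. As drawn, from left to right, this step is a 1,3-dipolar cycloaddition of an azimine to an alkyne.

Two bonds form, N1-C4 and N3-C2. N1-N9 drops to a single bond. C4-C2 is drawn triple on the left and double on the right, and the formal charges of the chain are gone from the drawn product. The new ring holds N1, N9, N3, C2 and C4, five atoms in all.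

The drawing stops there, and it leaves the energies open. How high is the saddle point between these two ends? What becomes of that height when the energy is evaluated by other methods on unchanged structures? What does a continuum solvent do to it? And where does the path end?

Each answer depends on what is being quoted, and one saddle point can carry several correct numbers. In this discussion, what follows is electronic energy at ωB97M-V/def2-TZVP on geometries from B3LYP-D3(BJ)/def2-SVP in the gas phase wherever nothing else is named, with each barrier counted from the separated molecules. On that footing, the calculation finds a 24.9 kcal/mol barrier in electronic energy above the separated molecules at ωB97M-V/def2-TZVP//B3LYP-D3(BJ)/def2-SVP in the gas phase.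

The structures can stay fixed while the method of evaluation varies. With the saddle point and the minima on both sides kept as optimised at B3LYP-D3(BJ)/def2-SVP, the barrier in electronic energy above the separated molecules in the gas phase comes to 18.6 kcal/mol at B3LYP-D3(BJ)/def2-SVP, 24.7 kcal/mol at M06-2X/def2-TZVP, 20.6 kcal/mol at PBE0-D3(BJ)/def2-TZVP, 22.4 kcal/mol at ωB97X-D/def2-SVP and 24.9 kcal/mol at ωB97M-V/def2-TZVP. Each of these values can also be read against the method that supplied the geometries. One such comparison runs as follows in the case of the first hybrid method named above: set against B3LYP-D3(BJ)/def2-SVP, M06-2X/def2-TZVP//B3LYP-D3(BJ)/def2-SVP raises the barrier, counted from the separated molecules, by 6.1 kcal/mol, both in electronic energy in the gas phase. The next comparison concerns a dispersion-corrected method: set against B3LYP-D3(BJ)/def2-SVP, PBE0-D3(BJ)/def2-TZVP//B3LYP-D3(BJ)/def2-SVP raises the barrier, counted from the separated molecules, by 2.0 kcal/mol, both in electronic energy in the gas phase. A third comparison stays with the smaller basis: set against B3LYP-D3(BJ)/def2-SVP, ωB97X-D/def2-SVP//B3LYP-D3(BJ)/def2-SVP raises the barrier, counted from the separated molecules, by 3.8 kcal/mol, both in electronic energy in the gas phase.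

Solvent enters last, through two continuum treatments of each of two media. In the first medium, going from the gas phase to a conductor-like polarizable continuum model of acetonitrile at B3LYP-D3(BJ)/def2-SVP, in electronic energy, moves the barrier, counted from the separated molecules, by 0.8 kcal/mol, which counts as about the same. With the second treatment of that medium, going from the gas phase to the SMD (solvation model based on density) continuum model of acetonitrile at B3LYP-D3(BJ)/def2-SVP, in electronic energy, lowers the barrier, counted from the separated molecules, by 1.8 kcal/mol. In the other medium, going from the gas phase to a conductor-like polarizable continuum model of toluene at B3LYP-D3(BJ)/def2-SVP, in electronic energy, moves the barrier, counted from the separated molecules, by 0.3 kcal/mol, which counts as about the same. With its second treatment, going from the gas phase to the SMD (solvation model based on density) continuum model of toluene at B3LYP-D3(BJ)/def2-SVP, in electronic energy, moves the barrier, counted from the separated molecules, by 0.5 kcal/mol, which counts as about the same.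

There remains the end of the path, the ring itself.

The step has a -49.3 kcal/mol reaction energy in electronic energy between the minima at the two ends of the path at ωB97M-V/def2-TZVP//B3LYP-D3(BJ)/def2-SVP in the gas phase.

It also has a -47.6 kcal/mol reaction energy in electronic energy between the minima at the two ends of the path at B3LYP-D3(BJ)/def2-SVP in the gas phase.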